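Bonds to make and break, by atom label, can all be read from the drawn reaction: `[BH3-:3][NH3+:8].C/[N:6]=[CH:1]/c1cccc(OC(F)(F)F)c1>>[BH2:3][NH2:8].C[NH:6][CH2:1]c1cccc(OC(F)(F)F)c1`. As drawn, from left to right, this step is a transfer of two hydrogens from an amine borane to an imine. H8-N8 and B3-H3 break, H8-N6 and H3-C1 form, and C1-N6 drops to a single bond. That makes two bonds lost and two new ones, with two named hydrogens changing partners.

Left partner: `[BH3-:3][NH3+:8]`, the amine borane. It is one boron, B3, bonded to one nitrogen, N8, with three hydrogens on each. It is drawn with a formal negative charge on B3 and a formal positive charge on N8. Of those six hydrogens, two take part: H3 on B3 and H8 on N8.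

Right partner: `C/[N:6]=[CH:1]/c1cccc(OC(F)(F)F)c1`, the imine. C1 and N6 are joined by the double bond. N6 carries a methyl group and its lone bond to C1 beyond that, with no hydrogen on it. C1 carries one hydrogen and a six-membered aromatic ring. On that ring a trifluoromethoxy group stands meta to the carbon that bears C1, away from the reacting atoms.

So H3 goes from boron to carbon, and H8 goes from nitrogen to the other nitrogen. New in the products: B3 and N8 each bear two hydrogens and have lost their formal charges, giving `[BH2:3][NH2:8]`. C1 is now a methylene carrying the former H3, and N6 bears the former H8 beside its methyl group, giving the amine `CNCc1cccc(OC(F)(F)F)c1`.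

Counted from the separated molecules: electronic energies, gas phase, geometries from B3LYP-D3(BJ)/def2-SVP throughout. Between B3LYP-D3(BJ)/def2-SVP and ωB97M-V/def2-TZVP this step's barrier moves by +7.6 kcal/mol: from 5.9 kcal/mol to 13.5 kcal/mol. Eight of ten of the 44 steps of its class computed alike show a move between +6.5 kcal/mol and +8.5 kcal/mol, with a median of +7.1 kcal/mol: this step lies inside that span. In eight of ten or more of these steps the class's median, added to the barrier at B3LYP-D3(BJ)/def2-SVP, gave the barrier at ωB97M-V/def2-TZVP to within 1.4 kcal/mol: on a next step of the class computed alike allow for that much. Held against this step: the sum, 13.0 kcal/mol, lies 0.5 kcal/mol from the barrier at ωB97M-V/def2-TZVP, 13.5 kcal/mol: inside the allowance.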